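`C1CC(/[CH:5]=[S+:6]/[O-:7])C1.FC(F)(F)[C:9]#[C:2]C(F)(F)F`

C5 carries a hydrogen and a cyclobutyl ring, and it is double-bonded to S6, which bears a formal positive charge. O7 sits on S6 and bears a formal negative charge. On the other partner, each alkyne carbon, C9 and C2, carries a trifluoromethyl group. The reaction joins these two molecules: `C1CC(/[CH:5]=[S+:6]/[O-:7])C1.FC(F)(F)[C:9]#[C:2]C(F)(F)F>>FC(F)(F)[C:9]1=[C:2](C(F)(F)F)[O:7][S:6][C@@H:5]1C1CCC1`. The step drawn here, read from left to right, is a 1,3-dipolar cycloaddition of a sulfine (a thiocarbonyl oxide) to an alkyne. C5-C9 and O7-C2 are the two new bonds, and the reacting atoms form a ring of five atoms at the transition state. C5-S6 drops to a single bond, and C9-C2 drops to a double bond. The product is a five-membered ring with oxygen and sulfur side by side.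

From these structures the forecaster reasoned that the trifluoromethyl groups would pull electron density out of the alkyne and make it a good acceptor. It reasoned that the oxygen end of the sulfine would be quite nucleophilic. It expected this help to be partly offset by the trifluoromethyl groups blocking both alkyne ends. It expected a further cost in bending the sulfine and distorting the linear alkyne. The forecaster reasoned that the reaction should release energy since two sigma bonds would replace an alkyne pi bond and a weak carbon-sulfur pi bond. The charge separation of the sulfine should disappear as well. The forecaster judged that the oxygen-sulfur single bond would temper that gain.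

Barriers are counted from the separated molecules; unless something else is named they are given in electronic energy, in the gas phase, at ωB97M-V/def2-TZVP//B3LYP-D3(BJ)/def2-SVP. The calculation finds a 13.0 kcal/mol barrier in electronic energy above the separated molecules at ωB97M-V/def2-TZVP//B3LYP-D3(BJ)/def2-SVP in the gas phase. As to the height of that climb, the blind forecast of 18.0 kcal/mol for the barrier in electronic energy above the separated molecules at ωB97M-V/def2-TZVP//B3LYP-D3(BJ)/def2-SVP in the gas phase was 5.0 kcal/mol too high.

Other kinds of energy put other numbers on the same saddle point. Zero-point energy is the vibrational energy that a molecule keeps even at absolute zero. With that term included, the step has a 13.8 kcal/mol barrier in electronic energy with zero-point energy above the separated molecules at ωB97M-V/def2-TZVP//B3LYP-D3(BJ)/def2-SVP in the gas phase. Enthalpy brings a 13.5 kcal/mol barrier in enthalpy above the separated molecules at ωB97M-V/def2-TZVP//B3LYP-D3(BJ)/def2-SVP in the gas phase. Free energy brings a 27.2 kcal/mol barrier in free energy (harmonic, 1 atm) above the separated molecules at ωB97M-V/def2-TZVP//B3LYP-D3(BJ)/def2-SVP in the gas phase. The low-mode treatment brings a 27.8 kcal/mol barrier in free energy (low modes after Grimme, 1 atm) above the separated molecules at ωB97M-V/def2-TZVP//B3LYP-D3(BJ)/def2-SVP in the gas phase. The change of standard state gives a 25.3 kcal/mol barrier in free energy (harmonic, 1 M) above the separated molecules at ωB97M-V/def2-TZVP//B3LYP-D3(BJ)/def2-SVP in the gas phase. Its low-mode counterpart is a 25.9 kcal/mol barrier in free energy (low modes after Grimme, 1 M) above the separated molecules at ωB97M-V/def2-TZVP//B3LYP-D3(BJ)/def2-SVP in the gas phase.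

The zero of the count can move as well. The step then has a 17.8 kcal/mol barrier in electronic energy above the complex of the two partners at ωB97M-V/def2-TZVP//B3LYP-D3(BJ)/def2-SVP in the gas phase. The same complex lies under a 20.6 kcal/mol barrier in free energy (harmonic, 1 M) above the complex of the two partners at ωB97M-V/def2-TZVP//B3LYP-D3(BJ)/def2-SVP in the gas phase. Counted from the complex of the two partners the barrier in electronic energy at B3LYP-D3(BJ)/def2-SVP in the gas phase is 8.4 kcal/mol higher than counted from the separated molecules. Keep basis-set superposition in mind: with a double-zeta basis, partners that sit close use each other's basis functions, so the complex and the saddle point both come out a few kcal/mol too low relative to the separated molecules.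

Now to where the step leads. The path ends with a reaction energy of -56.2 kcal/mol in electronic energy between the minima at the two ends of the path at ωB97M-V/def2-TZVP//B3LYP-D3(BJ)/def2-SVP in the gas phase. The same path also carries a reaction energy of -65.4 kcal/mol in electronic energy between the minima at the two ends of the path at B3LYP-D3(BJ)/def2-SVP in the gas phase. The two sides as separate molecules give a reaction energy of -61.0 kcal/mol in electronic energy between the separate, relaxed molecules of the two sides at ωB97M-V/def2-TZVP//B3LYP-D3(BJ)/def2-SVP in the gas phase. The blind forecast of -45.0 kcal/mol for the reaction energy in electronic energy between the separate, relaxed molecules of the two sides at ωB97M-V/def2-TZVP//B3LYP-D3(BJ)/def2-SVP in the gas phase was 16.0 kcal/mol too high.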